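Which bonds change between the labelled atoms in the step `C/[N:5]=[CH:2]/[CH:6]=[CH:3]\[O:4][C:8](=O)c1cccc(Cl)c1>>C[N:5](/[CH:2]=[CH:6]\[CH:3]=[O:4])[C:8](=O)c1cccc(Cl)c1`, and what margin belongs on the barrier of a further step of its class?

In the reactant, O4 is the single-bonded oxygen of an ester: it bears C8, the carbonyl carbon of a benzoyl group that has a chlorine at the meta position of its benzene ring. The other neighbour of O4 is C3, a carbon with one hydrogen, and C3 is double-bonded to C6. O4 and C2 stand cis across that double bond. C2 also carries one hydrogen and is double-bonded to N5, an imine nitrogen with a methyl group. The five atoms N5, C2, C6, C3 and O4 form an open chain, with C8 attached at its oxygen end.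

The step drawn here, read from left to right, is a 1,5-shift of an acyl group from oxygen to nitrogen.

The new N5-C8 bond forms, and O4-C8 breaks. C3-O4 rises to a double bond, and C2-C6 rises to a double bond. N5-C2 drops to a single bond, and C6-C3 drops to a single bond. In the product, N5 is an amide nitrogen with three carbon neighbours: the methyl carbon, C2 and C8. C3 is now an aldehyde carbon, bearing one hydrogen and doubly bonded to O4. N5 and C3 stand cis across the C2-C6 double bond.

The structures are the gas-phase ones throughout, and a solvent model is laid on them in single-point calculations; barriers are told in electronic energy, at B3LYP-D3(BJ)/def2-SVP; the zero of every barrier is the reactant at its lowest located minimum. This step has a barrier of 12.1 kcal/mol in the gas phase and one of 10.8 kcal/mol in a conductor-like polarizable continuum model of toluene, a shift of -1.3 kcal/mol with the change of medium. Across the 155 steps counted in this class, the median of the shifts is -0.9 kcal/mol, and -1.5 kcal/mol to -0.2 kcal/mol is the span of eight in ten; this step, itself counted, lies within that span. When a further step of the class is taken up, its barrier in the gas phase less 0.9 kcal/mol stands for the one in the conductor-like model of toluene, the margin being 0.7 kcal/mol, the span's greatest distance from the median; the margin is as wide as the shift scatters in the class and says nothing of a model's accuracy; with 0.7 kcal/mol of margin on 0.9 kcal/mol, eight cases of ten share the sign of the shift, while its size runs from -1.5 kcal/mol to -0.2 kcal/mol. On the present step 12.1 kcal/mol less 0.9 kcal/mol comes out at 11.2 kcal/mol, while the conductor-like model of toluene gives 10.8 kcal/mol, so that 0.4 kcal/mol lies between the two, inside the margin; without the 0.9 kcal/mol of the rule the gap is 1.3 kcal/mol.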